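`[H]/N=C(\c1ccc([NH:11][C:8]([c:5]2[cH:12]c(C)[n:4][n:13]2-[c:3]2[cH:1]c3ccccc3c[c:2]2S(=O)([CH3:9])=[O:7])=[O:6])c(F)c1)N1CCCCC1`

The part that moves is the pyrazole ring, which turns on its bond N13-C3 against the naphthalene.

`[H]/N=C(\c1ccc([NH:11][C:8]([c:5]2[cH:12]c(C)[n:4][n:13]2-[c:3]2[cH:1]c3ccccc3c[c:2]2S(=O)([CH3:9])=[O:7])=[O:6])c(F)c1)N1CCCCC1`

The step is a turn about the single bond between two aromatic rings, through the point where they lie in one plane. Next to the axis, C5 bears an acyl carbon, N4 is bare, C2 bears a sulfonyl group and C1 bears a hydrogen. A second flat form, C5 beside C2, was left out. The amide carbon C8 holds O6 and the nitrogen with H11, and the sulfur on C2 holds O7 and the methyl group with H9. Keep those atoms in view, for every contact in this note runs between them.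

The forecaster, working from the drawing alone, took this passage as the easier of the possible flat forms, since the large groups sit on opposite sides, with the amide carbon pressing on H1 and the sulfonyl group pressing on N4. That reasoning rated the amide contact as moderate, as the pyrazole splays its substituents outward and the amide can turn out of the pyrazole plane. It read the other contact as mainly electrostatic, with sulfonyl oxygens such as O7 repelling the lone pair on N4, and with some relief from turning the sulfonyl group and opening the bond angles. For the start it pictured strongly twisted rings, with the amide beside the sulfonyl group and H11 reaching O7 in a hydrogen bond that must break on the way to the flat form, adding to the barrier. That bond, it supposed, might also pull the twist a little below perpendicular. Conjugation between the rings counted as only a small offset. On those reasons the forecaster committed to a figure for the barrier and another for the starting twist.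

What does this turn cost?

All of this is for the gas phase, in electronic energy, with barriers taken from the minimum where the turn starts; a free energy is named as such. OrbMol v2 is a neural network potential trained on ωB97M-V/def2-TZVPD energies and forces; only one starting conformer was followed.

The calculation gives a barrier of 19.4 kcal/mol in electronic energy and a barrier of 19.2 kcal/mol in free energy (298 K, Grimme's low modes). It also gives a barrier of 9.1 kcal/mol in electronic energy for the way back. Counted from the start, the final form is 10.3 kcal/mol higher in electronic energy. In free energy the end lies at 9.4 kcal/mol against the start.

Which atoms meet as the rings pass? At the transition state C5 faces C1 and N4 faces C2. The twist of one ring against the other reads 8° at the transition state, against about 70° in the form it leaves and about 70° in the form it reaches. The torsion C5-N13-C3-C2 is -174° at the transition state. On the C5 edge, the nearest approach on that side is C8···H1 at 2.13 Å. On the N4 edge, the nearest approach on that side is N4···H9 at 2.27 Å.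

What happens at C3 itself? The angle N13-C3-C2 is 121° in the form it leaves, 124° at the transition state and 122° in the form it reaches. In the form it leaves N13-C3 is 1.43 Å, at the transition state 1.42 Å, in the form it reaches 1.43 Å.

Where does the amide go during the turn? The contact H11···O7 is 2.1 Å in the form it leaves, 6.1 Å at the transition state and 6.8 Å in the form it reaches. The group joined through C5-C8 turns along with it.

Where does the forecast stand? For the barrier the guess was 13.0 kcal/mol, 6.4 kcal/mol too low. For the twist at the start the guess, 70°, equals what was computed.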